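Read from the drawn structures, `O=C[C:1]#[N+:6][S-:4].CC(=O)c1ccc([C:7]#[CH:9])cc1>>CC(=O)c1ccc(-[c:7]2[c:1](C=O)[n:6][s:4][cH:9]2)cc1`, a formyl group sits on C1 of the one reactant and a para-acetylphenyl group on C7 of the other. The step drawn here, read from left to right, is a 1,3-dipolar cycloaddition of a nitrile sulfide to an alkyne. The nitrile sulfide is `O=C[C:1]#[N+:6][S-:4]`, a chain of the three atoms C1, N6 and S4, with a triple bond C1-N6, a formal positive charge on N6 and a formal negative charge on S4. The alkyne is `[CH:9]#[C:7]c1ccc(C(C)=O)cc1`, a benzene ring bearing an acetyl group and, para to it, the triple bond C7-C9; C7 is the internal alkyne carbon and C9 the terminal one, with its hydrogen atom. The product `CC(=O)c1ccc(-[c:7]2[cH:9][s:4][n:6][c:1]2C=O)cc1` is one molecule, an isothiazole, whose five-membered ring is made up of C7, C1, N6, S4 and C9. Two new bonds close that ring. C1-C7 forms between the formyl-bearing carbon of the nitrile sulfide and the aryl-bearing carbon of the alkyne, and S4-C9 forms between the sulfur atom and the alkyne carbon that carries hydrogen. Neither C1-N6 nor C7-C9 is drawn as a triple bond on the product side, where each is a bond of the ring. The formal charges on N6 and S4 are gone from the product as drawn. In this class two molecules become one; energies, geometries and harmonic frequencies alike come from B3LYP-D3(BJ)/def2-SVP, gas phase; for both reaction energies the reactant side's energy is taken off the product side's: a difference between the separate, relaxed molecules of the two sides. This step's reaction energy is -83.7 kcal/mol in electronic energy and -79.3 kcal/mol with zero-point energy: a correction of +4.4 kcal/mol. Every vibration keeps some energy even at absolute zero, its zero-point energy; two molecules end as one, so free motion has turned into further vibrations, and the product side holds more zero-point energy. Across all classes, over 22,029 computed steps in which two molecules become one (none larger than 28 non-hydrogen atoms), around a median of +4.5 kcal/mol, four in five of the corrections lie from +3.4 kcal/mol to +5.6 kcal/mol; so a step of no known class is estimated by its electronic reaction energy plus 4.5 kcal/mol, with 1.1 kcal/mol as the margin. That margin comes from the classes counted, most of them cycloadditions, and holds less often outside them. Narrowed to this class (396 counted steps) the median correction is +4.1 kcal/mol and four in five fall between +3.6 kcal/mol and +4.8 kcal/mol; this step lies inside that range. With the class known, add 4.1 kcal/mol to a further step's electronic reaction energy to get the one with zero-point energy, with a margin of 0.7 kcal/mol (how far that range reaches from its median); what the margin covers is the correction's spread, not the error of a reaction energy. This step by the coarser rule: -79.2 kcal/mol, against -79.3 kcal/mol from the calculation, a gap of 0.1 kcal/mol, inside that rule's margin of 1.1 kcal/mol. By the class's rule the estimate is -83.7 kcal/mol plus 4.1 kcal/mol, or -79.6 kcal/mol: a gap of 0.3 kcal/mol to the computed -79.3 kcal/mol, inside that rule's margin of 0.7 kcal/mol; the nearer estimate is the coarser one. On the same geometries the more reliable ωB97M-V/def2-TZVP gives this step an electronic reaction energy of -92.2 kcal/mol.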